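`N#CC[N:2]=[N+:8]=[N-:4].CCO[C:3]1=[CH:1]CCC1`

The ring where the bonds change at the saddle point has five reacting atoms, N2, N8, N4, C3 and C1, and they come from the two molecules of `N#CC[N:2]=[N+:8]=[N-:4].CCO[C:3]1=[CH:1]CCC1>>CCO[C@@:3]12CCC[C@@H:1]1[N:2](CC#N)[N:8]=[N:4]2`. On the left, N2 carries the cyanomethyl group and stands at one end of the azide chain, with N8 in the middle and N4 at the other end. C3 carries the ethoxy group and is double-bonded to C1, and both belong to a carbon ring of five atoms. On the right, two new bonds are in place. N2-C1 forms, tying the nitrogen with the cyanomethyl group to the ring carbon that carries a hydrogen. N4-C3 forms, tying the end nitrogen to the carbon with the ethoxy group. C1-C3 drops to a single bond, and N2-N8 drops to a single bond as well.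

As drawn, from left to right, this step is a 1,3-dipolar cycloaddition of an azide to an alkene.

What I want to know before planning anything is plain. How high is the barrier for this step, how far does that number differ from level to level, and what does the reaction energy come to at each level? The saddle point and the minima on both sides were optimised at B3LYP-D3(BJ)/def2-SVP in the gas phase, and each other level here is a single point on those geometries. Unless something else is named, barriers are counted from the separated molecules and given in electronic energy, in the gas phase, at B3LYP-D3(BJ)/def2-SVP.

I take the other levels by their names, one functional after another and, within each, one basis set after another. First, going from B3LYP-D3(BJ)/def2-SVP to B3LYP/6-31G(d)//B3LYP-D3(BJ)/def2-SVP, in electronic energy in the gas phase, raises the barrier, counted from the separated molecules, by 7.9 kcal/mol. Second, going from B3LYP-D3(BJ)/def2-SVP to B3LYP-D3(BJ)/def2-TZVP//B3LYP-D3(BJ)/def2-SVP, in electronic energy in the gas phase, raises the barrier, counted from the separated molecules, by 4.2 kcal/mol. The next functional comes in here: going from B3LYP-D3(BJ)/def2-SVP to M06-2X/6-311+G(d,p)//B3LYP-D3(BJ)/def2-SVP, in electronic energy in the gas phase, raises the barrier, counted from the separated molecules, by 6.0 kcal/mol. With its other basis set, going from B3LYP-D3(BJ)/def2-SVP to M06-2X/def2-TZVP//B3LYP-D3(BJ)/def2-SVP, in electronic energy in the gas phase, raises the barrier, counted from the separated molecules, by 10.3 kcal/mol. The final functional on my list gives this step: going from B3LYP-D3(BJ)/def2-SVP to ωB97X-D/def2-TZVP//B3LYP-D3(BJ)/def2-SVP, in electronic energy in the gas phase, raises the barrier, counted from the separated molecules, by 9.4 kcal/mol.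

Now the heights themselves, in the same order, with the geometry's own level in front. In this calculation, the barrier in electronic energy above the separated molecules in the gas phase, always with the saddle point and the minima on both sides as optimised at B3LYP-D3(BJ)/def2-SVP, comes to 13.8 kcal/mol at B3LYP-D3(BJ)/def2-SVP, 21.7 kcal/mol at B3LYP/6-31G(d), 18.0 kcal/mol at B3LYP-D3(BJ)/def2-TZVP, 19.8 kcal/mol at M06-2X/6-311+G(d,p), 24.1 kcal/mol at M06-2X/def2-TZVP and 23.2 kcal/mol at ωB97X-D/def2-TZVP.

The last question is the energy of the whole step, from the two starting molecules to the product. The calculation opens with a reaction energy of -33.5 kcal/mol between the separate, relaxed molecules of the two sides, in electronic energy at B3LYP-D3(BJ)/def2-SVP in the gas phase. Taking the levels in the same order, the next two entries are a reaction energy of -25.9 kcal/mol between the separate, relaxed molecules of the two sides, in electronic energy at B3LYP/6-31G(d)//B3LYP-D3(BJ)/def2-SVP in the gas phase and a reaction energy of -26.5 kcal/mol between the separate, relaxed molecules of the two sides, in electronic energy at B3LYP-D3(BJ)/def2-TZVP//B3LYP-D3(BJ)/def2-SVP in the gas phase. Then come a reaction energy of -37.5 kcal/mol between the separate, relaxed molecules of the two sides, in electronic energy at M06-2X/6-311+G(d,p)//B3LYP-D3(BJ)/def2-SVP in the gas phase, a reaction energy of -32.5 kcal/mol between the separate, relaxed molecules of the two sides, in electronic energy at M06-2X/def2-TZVP//B3LYP-D3(BJ)/def2-SVP in the gas phase and a reaction energy of -33.0 kcal/mol between the separate, relaxed molecules of the two sides, in electronic energy at ωB97X-D/def2-TZVP//B3LYP-D3(BJ)/def2-SVP in the gas phase.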